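What do the two molecules carry at their reacting atoms, which bonds change between which atoms, and what barrier does the calculation give for the step? Read as drawn, the left side puts a chlorine atom and a hydrogen atom on the end of one ketene, and a methoxy group and a methyl group on the end of the other: `O=[C:6]=[CH:7]Cl.CO[C:3](C)=[C:9]=O>>CO[C@@:3]1(C)[C:6](=O)[C@H:7](Cl)[C:9]1=O`. The step drawn here, read from left to right, is a [2+2] cycloaddition of two ketenes to a cyclobutane-1,3-dione. The molecule `O=[C:6]=[CH:7]Cl` is a ketene whose C7 carries the chlorine atom and the hydrogen atom; C7 is doubly bonded to C6, and C6 is doubly bonded to its oxygen. The molecule `CO[C:3](C)=[C:9]=O` is a ketene as well: C3 carries the methoxy group, attached through its oxygen, and the methyl group, and C3 is doubly bonded to C9, which is doubly bonded to its own oxygen. C6 and C9 are the two central ketene carbons, each with two double bonds and no other substituent; C7 and C3 are the two terminal carbons, each with two substituents. Two bonds form, each from the terminal carbon of one ketene to the central carbon of the other: C7-C9 forms and C6-C3 forms. In the same step, C7-C6 drops to a single bond and C3-C9 drops to a single bond. The carbon-oxygen double bonds at C6 and C9 stand on both sides of the reaction. New in `CO[C@:3]1(C)[C:9](=O)[C@@H:7](Cl)[C:6]1=O` is a ring of four carbon atoms, in which the carbonyl carbons C6 and C9 alternate with C3 and C7; C7 now bears chlorine, hydrogen and two ring bonds, C3 bears the methoxy group, the methyl group and two ring bonds, and each is drawn as a stereocentre. On geometries from B3LYP-D3(BJ)/def2-SVP throughout: electronic energies in the gas phase, with barriers from the separated molecules. At B3LYP-D3(BJ)/def2-SVP this step's barrier is 4.4 kcal/mol, at B3LYP-D3(BJ)/def2-TZVP 7.6 kcal/mol: a move by +3.2 kcal/mol. Eight of ten of the 99 steps of its class computed alike show a move between +1.7 kcal/mol and +4.0 kcal/mol, with a median of +3.0 kcal/mol: this step lies inside that span. A next step of this class computed alike: its barrier at B3LYP-D3(BJ)/def2-SVP plus the class's median, give or take 1.3 kcal/mol, is what to expect at B3LYP-D3(BJ)/def2-TZVP: it held in eight of ten or more of these steps. On this step itself 4.4 kcal/mol with the median added gives 7.4 kcal/mol, 0.2 kcal/mol from the 7.6 kcal/mol at B3LYP-D3(BJ)/def2-TZVP: within that allowance.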